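Two bonds concern you in this step, `C1C[N:2](C[C@H](NC(c2ccccc2)=O)C1)C1CCN(C(=O)OCC)CC1.C[CH2:5][Br:8]>>CCOC(=O)N1CCC([N@+:2]2([CH2:5]C)CCC[C@@H](NC(=O)c3ccccc3)C2)CC1.[Br-:8]`: N2-C5 has to form and C5-Br8 has to break. In kind, the step is a halide displacement at carbon by a tertiary amine. Now look at the atoms. N2 is a ring nitrogen of the substrate with three carbon neighbours, and C5 is the methylene carbon of the bromoethane. In the product N2 has four carbon neighbours and a formal positive charge, and Br8 has become bromide.

How high is the barrier here? And when someone quotes that barrier, which kind of energy do they mean, and where does their count begin? Let us fix a convention: barriers start from the isolated molecules, as gas-phase electronic energy, save where noted. The origin of both energies and geometries is the neural network potential OrbMol v2.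

Take the bare electronic energy for a moment. Here this step shows a 25.6 kcal/mol barrier, in electronic energy, above the separated molecules. Now swap the kind of energy. What does the treatment of low modes after Grimme do? It counts each vibration as something between an oscillator and a free rotor, the softer the vibration the closer to the rotor. With that treatment the same saddle point shows a 41.6 kcal/mol barrier, in free energy (low modes treated after Grimme, 298 K, 1 atm), above the separate molecules. In free energy, the barrier from the separate molecules stands 16.0 kcal/mol above its value in electronic energy. The path was followed from a single initial conformer.

Next, the zero. You have two partners, so where else can the count begin? It can begin at the pair that the two partners form. The same saddle point then stands at a 35.1 kcal/mol barrier, in electronic energy, above the two partners' complex. The electronic barrier is 9.5 kcal/mol higher from the complex of both partners than from the separate molecules. And the free-energy count from that pair? Here you read a 37.3 kcal/mol barrier, in free energy, above the two partners' complex. The potential stands in for ωB97M-V with def2-TZVPD.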